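In `CCC[C:9](/[CH:2]=[N:1]/C)=[C:7](\C)[CH3:3]>>CCC/[C:9](=[CH:2]/[NH:1]C)[C:7](C)=[CH2:3]`, the bond H3-N1 has to be made and the bond H3-C3 has to be broken. As drawn, from left to right, this step is a [1,5] sigmatropic shift of hydrogen from a methyl group, cis to the imine carbon and facing the lone pair of nitrogen, to the nitrogen of a 1-azadiene, giving a dienamine. Reading the drawing, start at C3, one of the two methyl carbons on C7, and walk along the chain: C3, C7, C9, C2, N1. H3 leaves one end of that chain and lands on the other, on the imine nitrogen, which also carries a methyl group. The bonds in between have to shift as well. C3-C7 rises to a double bond, and so does C9-C2. C7-C9 drops to a single bond, and so does C2-N1. No atom of the propyl chain on C9 changes its bonds.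

What does it cost to move H3? How high is the saddle point between these two structures, and how much does the answer depend on the level used? The saddle point and the minima on both sides were optimised at B3LYP-D3(BJ)/def2-SVP, and B3LYP-D3(BJ)/def2-TZVP and M06-2X/6-31G(d) are single points on those same geometries. The level is B3LYP-D3(BJ)/def2-SVP in the gas phase, the energies are given in electronic energy and a barrier is counted from the reactant at its lowest located minimum, unless something else is named.

Start with the level that swaps only the basis set. Going from B3LYP-D3(BJ)/def2-SVP to B3LYP-D3(BJ)/def2-TZVP//B3LYP-D3(BJ)/def2-SVP, in electronic energy in the gas phase, raises the barrier, counted from the reactant at its lowest located minimum, by 2.2 kcal/mol. Next comes the level that swaps the functional and the basis set alike. Going from B3LYP-D3(BJ)/def2-SVP to M06-2X/6-31G(d)//B3LYP-D3(BJ)/def2-SVP, in electronic energy in the gas phase, raises the barrier, counted from the reactant at its lowest located minimum, by 5.3 kcal/mol.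

Now the heights themselves, in the same order. The geometry's own level gives the step a barrier of 28.1 kcal/mol above the reactant at its lowest located minimum, in electronic energy at B3LYP-D3(BJ)/def2-SVP in the gas phase. The single point with the new basis set gives it a barrier of 30.3 kcal/mol above the reactant at its lowest located minimum, in electronic energy at B3LYP-D3(BJ)/def2-TZVP//B3LYP-D3(BJ)/def2-SVP in the gas phase. The remaining single point gives it a barrier of 33.4 kcal/mol above the reactant at its lowest located minimum, in electronic energy at M06-2X/6-31G(d)//B3LYP-D3(BJ)/def2-SVP in the gas phase.

Then the two ends of the path. How does the product stand against the reactant? The geometry's own level gives a reaction energy of 6.3 kcal/mol between the reactant and the product, each at its lowest located minimum, in electronic energy at B3LYP-D3(BJ)/def2-SVP in the gas phase. The single point with the new basis set gives a reaction energy of 6.6 kcal/mol between the reactant and the product, each at its lowest located minimum, in electronic energy at B3LYP-D3(BJ)/def2-TZVP//B3LYP-D3(BJ)/def2-SVP in the gas phase. The remaining single point gives a reaction energy of 9.0 kcal/mol between the reactant and the product, each at its lowest located minimum, in electronic energy at M06-2X/6-31G(d)//B3LYP-D3(BJ)/def2-SVP in the gas phase.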